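Question: for the sulfine and the alkyne drawn below, which bonds change between the labelled atoms, and what barrier and what margin belong to the step?

As drawn, `Cc1ccc(/[CH:5]=[S+:8]/[O-:6])cc1.C[C:7]#[C:4]Br>>Cc1ccc([C@@H:5]2[S:8][O:6][C:7](C)=[C:4]2Br)cc1` has a para-methylphenyl group and one hydrogen on C5 of the sulfine, a methyl group on C7 of the alkyne and a bromine atom on C4. The step drawn here, read from left to right, is a 1,3-dipolar cycloaddition of a sulfine (a thiocarbonyl oxide) to an alkyne.

The sulfine `Cc1ccc(/[CH:5]=[S+:8]/[O-:6])cc1` offers a chain of three atoms: C5, S8 and O6. C5 is joined to S8 by a double bond. S8 carries a formal positive charge and bears nothing beyond C5 and O6. O6 is a terminal oxygen with a formal negative charge. The alkyne `C[C:7]#[C:4]Br` offers C7 and C4, joined by a triple bond, and each of these two carbons bears one substituent and no hydrogen.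

The labels pair the ends of the chain with the ends of the triple bond. C5, the carbon end of the sulfine, is linked to C4, the carbon that bears bromine: C5-C4 forms. O6, the oxygen end, is linked to C7, the carbon that bears methyl: O6-C7 forms. In the same step C5-S8 drops to a single bond and C4-C7 drops to a double bond. At the saddle point the reacting atoms form a ring of five atoms.

The product `C[C:7]1=[C:4](Br)[C@H:5](c2ccc(C)cc2)[S:8][O:6]1` is drawn without formal charges, and its new ring runs through C5, C4, C7, O6 and S8. C5 is now a stereocentre that bears its aryl group, one hydrogen, S8 and C4. S8 is bonded to C5 and O6, and O6 to S8 and C7.

In this class two molecules meet at the saddle point; level, geometries and harmonic frequencies: B3LYP-D3(BJ)/def2-SVP; ideal gases, 298.15 K, 1 atm each; barriers count from the separated molecules. The Gibbs free energy of activation is the electronic barrier plus the changes in zero-point energy and thermal enthalpy, plus the entropy term, which is minus the temperature times the change in entropy. This reaction's barrier: 8.5 kcal/mol in electronic energy, 22.0 kcal/mol in free energy; the correction is +13.5 kcal/mol. By itself the entropy term is +13.0 kcal/mol: two molecules that moved freely are one unit at the saddle point, and that motion is now vibration. Four in five of 615 counted reactions of the class show a correction from +12.6 kcal/mol to +15.3 kcal/mol, median +13.8 kcal/mol; here it lies inside that range. What to try on a further reaction of the class: add 13.8 kcal/mol, allow a margin of 1.5 kcal/mol; at least four cases in five stayed inside that. Here: 22.3 kcal/mol by the sum, 22.0 kcal/mol by the calculation: 0.3 kcal/mol apart, inside the margin.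

How often such an estimate holds was counted on some computed cases of the class; for further cases it may hold less often.

A basis as small as def2-SVP describes oxidised sulfur poorly. With the geometries unchanged, a better level, ωB97M-V/def2-TZVP, gives this step an electronic barrier of 18.0 kcal/mol.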